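Notes to self, reading the groups straight off the drawing: `C[Si](C)(C)O/[CH:8]=[CH:3]/[CH2:1][O:7][C:5]#[N:4]>>C[Si](C)(C)O[C@@H:8]([CH:3]=[CH2:1])[N:4]=[C:5]=[O:7]`. C8 carries one hydrogen and the oxygen of a trimethylsilyl ether, and a double bond joins it to C3, with that oxygen and C1 trans across the bond. C3 carries one hydrogen. C1 is a methylene carbon, and it holds O7, the oxygen of the cyanate group. O7 is singly bonded to C5, and C5 is triply bonded to N4.

The step drawn here, read from left to right, is a [3,3]-sigmatropic rearrangement of an allylic cyanate or thiocyanate to an isocyanate or isothiocyanate.

In this case C1, C3 and C8 make up the allyl unit. The cyanate group sits on C1, and the silyloxy oxygen sits at the other end, on C8. C5 bears nothing beyond O7 and N4. The reacting atoms are C8, C3, C1, O7, C5 and N4, and at the saddle point they form a ring of six atoms.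

One bond forms, N4-C8, and one breaks, O7-C1. Four other bonds change order: C3-C8 drops to a single bond, C1-C3 rises to a double bond, N4-C5 drops to a double bond, and C5-O7 rises to a double bond. The silyloxy oxygen stays on C8 throughout, and silicon keeps its three methyl groups.

New in the product are the isocyanate group, attached through N4, and a vinyl group ending in C1. C8 now bears four different groups: hydrogen, the silyloxy oxygen, that vinyl group and N4. It is a stereocentre, drawn as one configuration.

The geometries come from B3LYP-D3(BJ)/def2-SVP; the barriers, electronic energies in the gas phase, count from the reactant at its lowest located minimum.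

This step's barrier is 10.9 kcal/mol at M06-2X/def2-TZVP and 9.3 kcal/mol at ωB97M-V/def2-TZVP: it moves by -1.6 kcal/mol.

For that change the class's median is -2.2 kcal/mol over 165 steps computed alike; eight of ten lie between -2.8 kcal/mol and -1.1 kcal/mol; this step lies inside that span.

For a next step of this class computed alike: add the class's median to the barrier at M06-2X/def2-TZVP and allow for 1.1 kcal/mol: so near the sum came to the barrier at ωB97M-V/def2-TZVP in eight of ten or more of these steps.

Tried on this step: 8.7 kcal/mol expected, 9.3 kcal/mol found at ωB97M-V/def2-TZVP: off by 0.6 kcal/mol, inside the allowance.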